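Problem as set: take the step `C=[C:8]([NH2:5])[N:1](C)[C:4]#N>>C=[C:8]=[N:1]C.N#[C:4][NH2:5]`, in which one molecule gives two. How high is the barrier, and how do the breaking N1-C4 bond and the forming N5-C4 bond compare at the transition state? The convention for the answer: barriers are counted from the reactant as the data set optimised it on its own; unless something else is named they are given in electronic energy, in the gas phase, at B3LYP-D3/TZVP. The RGD1 data set gives the energies, at B3LYP-D3/TZVP; ours, on the set's geometries, are the bond orders and charges, at B3LYP-D3(BJ)/def2-SVP; the set assigned the saddle point to this reaction with a trained classifier, and it reports no path followed from it at a DFT level.

Solution, from the structures. In the reactant `C=[C:8]([NH2:5])[N:1](C)[C:4]#N`, C8 carries the amino nitrogen N5 and also N1, and N1 carries a methyl group and the cyano carbon C4. In the products, `C=[C:8]=[N:1]C` keeps C8 and N1, and `N#[C:4][NH2:5]` holds C4 and N5. Comparing the two sides, N5-C4 forms, N1-C4 breaks and C8-N5 breaks, while N1-C8 rises to a double bond. The four reacting atoms are C8, N5, C4 and N1, so the transition state is a ring of four atoms. In effect the cyano group changes hands between the two nitrogens, and the amino nitrogen departs with it.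

What would one expect before seeing any number? The forecaster reasoned that a four-membered ring forces poor orbital overlap and should be costly. It thought the push from the amino group and the pull of the cyano group would ease the cost somewhat. It reasoned that N1 would have partial double-bond character toward C8 and would be a good leaving nitrogen from C4. It also judged that the cyano carbon should take an attack by the amine readily. On geometry, the forecaster pictured the attack of N5 on C4 ahead of the rupture of C8-N5. It expected N5-C4 to look like a stretched single bond, and it expected C8-N5 to be somewhat longer but not yet broken.

Now the energies. The calculation gives a barrier of 66.8 kcal/mol in electronic energy at B3LYP-D3/TZVP in the gas phase (above the reactant as the data set optimised it on its own). On the height: the blind forecast of 40.0 kcal/mol for the barrier in electronic energy at B3LYP-D3/TZVP in the gas phase (above the reactant as the data set optimised it on its own) was 26.8 kcal/mol too low. For the two sides the calculation gives a reaction energy in electronic energy at B3LYP-D3/TZVP in the gas phase (between the molecules of the two sides, each as the data set optimised it on its own) that comes to 21.9 kcal/mol. For the way back it gives a reverse barrier of 44.9 kcal/mol in electronic energy at B3LYP-D3/TZVP in the gas phase (above the separate products, each as the data set optimised it on its own).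

Next the geometry of the ring. The saddle point shows lengths of 1.43 Å for N5-C4 and 2.20 Å for N1-C4 and 1.56 Å for C8-N5 at the transition state. On the forming bond: the forecast of 1.72 Å for N5-C4 was 0.29 Å too long. On the bond from C8 to the amino nitrogen: the forecast of 1.85 Å for C8-N5 was 0.29 Å too long.

How far has each bond come? A note on definitions for my later self: the charges are IAO charges and the bond orders are of Wiberg's kind, in the IAO basis, at B3LYP-D3(BJ)/def2-SVP on the data set's geometries. On the cyano transfer itself: N5-C4 has made 80% of its change in bond order at the transition state, and N1-C4 has made 83% of its change in bond order. N1-C4 and N5-C4 are about equally far along at the transition state. The third bond is the next thing to ask about: C8-N5 has made 32% of its change in bond order at the transition state, and at the transition state, C8-N5 is less advanced than N5-C4. The calculation also gives an N1-C8 bond order of 1.46 at the transition state, which speaks to the bond between N1 and C8. The unevenness among the bonds is expressed by a synchronicity of 0.75 at the transition state. On position: the three forming and breaking bonds have made 65% of their change in bond order on average at the transition state, and the saddle point is late.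

The answer: a barrier of 66.8 kcal/mol in electronic energy at B3LYP-D3/TZVP in the gas phase (above the reactant as the data set optimised it on its own); N1-C4 and N5-C4 equally far along at the transition state.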